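`COC[C:9]1=[CH:4][CH:8]=[CH:3][C@H:6]1[B:5](OC)OC`

Two bonds concern you here, B5-C3 and B5-C6, in the reaction `COC[C:9]1=[CH:4][CH:8]=[CH:3][C@H:6]1[B:5](OC)OC>>COC[C:9]1=[CH:6][C@H:3]([B:5](OC)OC)[CH:8]=[CH:4]1`. As drawn, from left to right, this step is a [1,5]-sigmatropic shift of a boryl group around a cyclopentadiene ring. Which of the two is made and which is broken? B5-C6 breaks and B5-C3 forms, and C3 is the ring neighbour of C6. What does the reactant look like? Its five-membered carbon ring has double bonds at C4-C9 and C3-C8. C6 is the one saturated ring carbon: it bears a hydrogen and the boron B5, and B5 carries two methoxy groups. C9 bears a methoxymethyl group, and C3, C4 and C8 bear one hydrogen each. What happens to the double bonds? C3-C8 drops to a single bond, and C4-C9 drops to a single bond. C6-C9 rises to a double bond, and C8-C4 rises to a double bond. And what is new at the two reacting carbons? In the product, C3 is the saturated ring carbon, bearing a hydrogen and the boryl group, and C6 is a double-bonded carbon bearing one hydrogen. Electronic energies in the gas phase, barriers from the reactant at its lowest located minimum; both levels on geometries from B3LYP-D3(BJ)/def2-SVP. -0.9 kcal/mol: by so much this step's barrier moves from B3LYP-D3(BJ)/def2-SVP, 17.8 kcal/mol, to ωB97M-V/def2-TZVP, 16.9 kcal/mol. Eight of ten of the 61 steps of its class computed alike show a move between -2.2 kcal/mol and -0.4 kcal/mol, with a median of -1.1 kcal/mol: this step lies inside that span. For a next step computed alike expect the barrier at ωB97M-V/def2-TZVP within 1.1 kcal/mol of its barrier at B3LYP-D3(BJ)/def2-SVP plus the class's median: eight of ten or more of the counted steps lay inside. On this step itself the barrier at B3LYP-D3(BJ)/def2-SVP lies 0.9 kcal/mol from the one at ωB97M-V/def2-TZVP; the median added brings it to 16.7 kcal/mol, 0.2 kcal/mol away: within the allowance. This step is itself among the 61 steps counted.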